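`O=[N+]([O-])c1ccc([N:1]=[N+:6]=[N-:8])cc1.NC(=O)[CH:9]=[CH2:2]`

Note to self: start with what hangs on the reacting atoms. N1, the azide nitrogen at the aryl end of the chain, carries a benzene ring with a nitro group para to it. N6 is the central nitrogen, drawn with a formal plus charge, and N8 is the terminal one, drawn with a formal minus charge and bearing no substituent. On the other reactant, C9 carries the primary amide group and one hydrogen, and C2 is the methylene end of the double bond. The whole reaction as drawn: `O=[N+]([O-])c1ccc([N:1]=[N+:6]=[N-:8])cc1.NC(=O)[CH:9]=[CH2:2]>>NC(=O)[C@@H:9]1[N:1](c2ccc([N+](=O)[O-])cc2)[N:6]=[N:8][CH2:2]1`.

Read across the arrow. The azide chain N1, N6, N8 ends up inside a ring, and so do C9 and C2. N1 now binds C9, so the aryl-bearing nitrogen and the amide-bearing carbon are neighbours in the product. N8 binds C2, so the terminal nitrogen ends up attached to the methylene carbon. The product ring has five members, three nitrogens in a row and two carbons. No atom is lost: everything in the two reactants is still there in the one product. N1 keeps its aryl group, and the amide stays on C9, which is now a stereocentre. The formal charges on N6 and N8 are gone from the drawn product, while the nitro group keeps its own. The amide group and the nitro group take no part in the bond changes. In the transition state the amide carbonyl group is s-trans to the C9-C2 double bond, and the reacting atoms form a ring of five atoms: N1, N6, N8, C2 and C9.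

Energies are electronic, at B3LYP-D3(BJ)/def2-SVP; the barrier is counted from the complex of the two partners; each number in a solvent rests on single points at the gas-phase geometries and is set against the gas phase; 0.5 kcal/mol or less counts as about the same. This saddle point is the one where N1-C9 and N8-C2 are forming. The calculation finds a barrier of 15.8 kcal/mol in the gas phase. In the conductor-like model acetonitrile raises the barrier by 0.2 kcal/mol and toluene raises it by 0.1 kcal/mol: both count as about the same as in the gas phase. In SMD acetonitrile lowers the barrier by 1.3 kcal/mol and toluene lowers it by 1.3 kcal/mol. The two continuum models part most for acetonitrile: SMD gives a barrier 1.5 kcal/mol lower than the conductor-like model. The charges are IAO charges. The labelled atoms are the azide nitrogens N1, N6 and N8 and the alkene carbons C9 and C2: N1-C9 and N8-C2 form, N1-N6 and C9-C2 drop to a single bond, and N8-N6 is drawn double on both sides. The labelled atoms bear 0.26 e less charge, whatever its sign, at the transition state than at the reactant end of the path. Take 100 steps computed alike whose labelled atoms bear over 0.10 e less charge, signs aside, at the transition state: acetonitrile in the conductor-like model lowers the barrier in 31 of them, leaves it about the same in 36 and raises it in 33; this step is among the 36 with about the same barrier; in SMD acetonitrile lowers this step's barrier.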